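`CC[C:7]#[N+:9][CH2-:2].C[C:5](C)=[CH:3]C(=O)C(F)(F)F>>CC[C:7]1=[N:9][CH2:2][C@H:3](C(=O)C(F)(F)F)[C:5]1(C)C`

`CC[C:7]#[N+:9][CH2-:2].C[C:5](C)=[CH:3]OC(F)(F)F>>CC[C:7]1=[N:9][CH2:2][C@@H:3](OC(F)(F)F)[C:5]1(C)C`

Taken from left to right as drawn, each of the two reactions is a 1,3-dipolar cycloaddition of a nitrile ylide to an alkene.

In both reactions the same nitrile ylide, `CC[C:7]#[N+:9][CH2-:2]`, stands on the left-hand side, and its partner in both is an alkene whose C5 carries two methyl groups and whose C3 carries one hydrogen and the group that varies. In the trifluoroacetyl member that alkene is `C[C:5](C)=[CH:3]C(=O)C(F)(F)F`, and in the trifluoromethoxy member it is `C[C:5](C)=[CH:3]OC(F)(F)F`. The right-hand side of each member is one molecule with a five-membered ring made of C7, N9, C2, C3 and C5: `CC[C:7]1=[N:9][CH2:2][C@H:3](C(=O)C(F)(F)F)[C:5]1(C)C` for the trifluoroacetyl member and `CC[C:7]1=[N:9][CH2:2][C@@H:3](OC(F)(F)F)[C:5]1(C)C` for the trifluoromethoxy member. The right-hand side has two new bonds. C7-C5 forms, joining the nitrile carbon of the ylide to the alkene carbon with the two methyl groups. C2-C3 forms, joining the methylene end of the ylide to the alkene carbon with the varied group. C5-C3 drops to a single bond. The carbon-nitrogen triple bond of the ylide is a double bond in the ring, and the formal charges on N9 and C2 are gone. The one group that changes is the substituent on C3: a trifluoroacetyl group, attached through its carbonyl carbon, in the trifluoroacetyl member, and a trifluoromethoxy group, attached through its oxygen, in the trifluoromethoxy member. On both sides of each reaction that group sits directly on C3, an atom whose bonds change.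

One definition serves both members: right-hand side less left-hand side, taken between the separate, relaxed molecules of the two sides; lower means more negative or less positive, and a lower member is named only where the two differ by more than 1.0 kcal/mol; neither the kind of energy nor the medium changes: each number is an electronic reaction energy in the gas phase; the same structures, those optimised at B3LYP-D3(BJ)/def2-SVP, are used at both levels.

The trifluoroacetyl member's reaction energy at B3LYP-D3(BJ)/def2-SVP amounts to -65.9 kcal/mol, the trifluoromethoxy member's to -70.1 kcal/mol; the trifluoromethoxy member's reaction energy is the lower of the two, by 4.2 kcal/mol.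

At ωB97M-V/def2-TZVP the reaction energy of the trifluoroacetyl member is -73.2 kcal/mol and that of the trifluoromethoxy member -77.6 kcal/mol: a difference of 4.4 kcal/mol, and the trifluoromethoxy member lies lower.

The difference, the trifluoromethoxy member's reaction energy less the trifluoroacetyl member's, is itself a reaction energy: that of a formal exchange, the trifluoromethoxy member's reaction run forwards and the trifluoroacetyl member's run backwards.

The trifluoroacetyl member's reaction energy shifts by -7.3 kcal/mol between B3LYP-D3(BJ)/def2-SVP and ωB97M-V/def2-TZVP; the trifluoromethoxy member's shifts by -7.5 kcal/mol: the difference goes from -4.2 kcal/mol to -4.4 kcal/mol, a change of 0.2 kcal/mol.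

Within the class (328 counted pairs from 315 reactions), a pair's difference changes by a median of 0.5 kcal/mol, against 6.4 kcal/mol for a reaction energy alone, both as sizes; in eight pairs out of ten the change is 1.1 kcal/mol or less; a lower member can be named at B3LYP-D3(BJ)/def2-SVP in 225 pairs: at ωB97M-V/def2-TZVP the same member is lower in 201, the other in none, and the call is too close in 24; this pair is one of the pairs counted for the class.

Looking ahead to the next pair of this class, the difference at B3LYP-D3(BJ)/def2-SVP serves as the estimate at ωB97M-V/def2-TZVP, to within 1.1 kcal/mol eight times out of ten; the lower member stays the lower in 201 of 225 pairs that can be ranked; for a single reaction energy the median shift is 6.4 kcal/mol: at least twice a difference's 0.5 kcal/mol; what is measured is the change of level, not the error of either level.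

The rule, applied to this pair, misses by 0.2 kcal/mol, within the 1.1 kcal/mol allowed; and the trifluoromethoxy member keeps the lower reaction energy from B3LYP-D3(BJ)/def2-SVP to ωB97M-V/def2-TZVP.

How often such an estimate holds was counted on some computed cases of the class; for further cases it may hold less often.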